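`N[C:2](N)=[CH2:1].C=[CH:4][N:8](C)C`

Two amino groups sit on C2 of one alkene, and a dimethylamino group sits through its nitrogen N8 on C4 of the other: `N[C:2](N)=[CH2:1].C=[CH:4][N:8](C)C>>C=[CH:4][C:2](N)(N)[CH2:1][N:8](C)C`. The class of this step gathers steps that start from two molecules, drawn from a public data set and recomputed alike, in each of which, as here, a carbon-carbon bond forms, a carbon-nitrogen bond forms, a carbon-nitrogen bond breaks and a carbon-carbon double bond becomes a single bond. For the class it counts which bonds change and which of them share an atom, nothing else in the molecules; no member has more than 10 non-hydrogen atoms.

In the diamino alkene, C2 carries both amino groups and a double bond to C1, and C1 is a methylene end with two hydrogens and no other group. In the second alkene, C4 carries one hydrogen, the nitrogen N8 and a double bond to an unlabelled methylene carbon, while N8 bears two methyl groups in addition to C4. Both molecules are neutral and open-chain as drawn. Four labelled atoms take part in the change: C1, C2, C4 and N8. C4-C2 forms, joining the substituted carbon of one alkene to the substituted carbon of the other. N8-C1 forms, placing the nitrogen on the methylene end. N8-C4 breaks. C2-C1 drops to a single bond. At the saddle point the reacting atoms form a ring of four atoms. The product is a single open-chain molecule in which C2 is a saturated carbon bearing a vinyl group through the new bond to C4, and C1 bears the dimethylamino group through the new bond to N8.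

The geometries come from B3LYP-D3(BJ)/def2-SVP; the barriers, electronic energies in the gas phase, count from the separated molecules. At B3LYP-D3(BJ)/def2-SVP this step's barrier is 66.8 kcal/mol, at ωB97M-V/def2-TZVP 70.9 kcal/mol: a move by +4.1 kcal/mol. That move has a median of +3.7 kcal/mol in its class (217 steps computed alike) and runs from +2.1 kcal/mol to +5.5 kcal/mol in eight of ten: this step lies inside that span. What to allow for on a next step of this class computed alike: 1.8 kcal/mol around the barrier at B3LYP-D3(BJ)/def2-SVP with the class's median added, as in eight of ten or more of these steps. With nothing added this step's barriers at B3LYP-D3(BJ)/def2-SVP and at ωB97M-V/def2-TZVP lie 4.1 kcal/mol apart; once the median is added the distance is 0.4 kcal/mol (the sum: 70.5 kcal/mol): within the allowance. The 217 steps counted include this step.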